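The structures of `c1(N(C[CH:2]=[CH2:3])C(c2n[nH]nn2)=O)c(O)c(C(=O)C)cc(OC)[c:9]1>>N1(c2[c:9]([C@H:2]([CH2:3])C1)c(cc(c2O)C(C)=O)OC)C(c1n[nH]nn1)=O` show three reacting atoms and the groups around them. C9 is an arene carbon that carries no substituent as drawn, and it stands between the carbon bearing the methoxy group and the carbon bearing the amide nitrogen. Beyond that nitrogen-bearing carbon, the next ring carbon holds a hydroxyl group and the one after it an acetyl group. The amide nitrogen also carries a carbonyl group joined to a tetrazole ring, together with the allyl group. In that allyl group, C2 is the internal alkene carbon, linked through a methylene to the nitrogen, and C3 is the terminal alkene carbon.

What happens here is an attack of an aryl radical on an allyl group that makes a five-membered ring.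

As drawn, one bond forms, C2-C9, and C3-C2 becomes a single bond. The radical centre is drawn on C9 in the reactant and on C3 in the product.

Two questions about geometry are open. How far apart are C2 and C9 at the saddle point, and what length does C3-C2 have there? The computation shows a C2-C9 length of 2.31 Å at the transition state, alongside C3-C2 measuring 1.34 Å at the saddle. Beside that stands C3-C2 measuring 1.32 Å at the reactant end. The opposite side of the step has C3-C2 of length 1.48 Å at the end of the path and C2-C9 measuring 1.52 Å at the end of the path.

Energies come next: energies are gas-phase electronic energy, counted from the reactant-side minimum.

The structures and energies were computed with OrbMol v2, which is a neural network potential.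

How high does the barrier lie? The calculation shows a 1.6 kcal/mol barrier. Where does the step finish? For the step as a whole it returns a -34.3 kcal/mol reaction energy between the path's two minima. The barrier rests on one initial conformer. The potential imitates ωB97M-V in def2-TZVPD.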